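`CC(=O)c1ccc(-c2ccc[n:9][c:8]2[N:4]=[N+:5]=[N-:7])cc1`

A: Read the reactant outward from the reacting atoms. The azide group hangs on C8 of a pyridine ring through N4, and its chain runs N4, N5, N7, with a formal plus charge on N5 and a formal minus charge on N7. One neighbour of C8 is the ring nitrogen N9. The other is the ring carbon that carries a phenyl ring, with an acetyl group para to that link.

B: So N7 and N9 are joined through N5, N4 and C8. What does the step do with them?

A: Drawn with labels, the step is `CC(=O)c1ccc(-c2ccc[n:9][c:8]2[N:4]=[N+:5]=[N-:7])cc1>>CC(=O)c1ccc(-c2ccc[n:9]3[c:8]2[n:4][n:5][n:7]3)cc1`.

A: The step drawn here, read from left to right, is an azide-tetrazole ring closure.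

B: Which bonds have to change?

A: N9-N7 forms. It is the one new bond in the drawing, and no bond breaks. The product as drawn holds a five-membered ring of four nitrogens and one carbon, fused to the six-membered ring, and it carries no formal charges. The acetylphenyl group stays where it was.

B: And the bonds that stay drawn? How do we count them?

A: The charges are IAO charges and the bond orders are of Wiberg's kind, in the IAO basis. Two further bonds change their computed bond orders, C8-N4 and N5-N7.

B: What convention holds for the energies?

A: Unless something else is named, an energy here is an electronic energy at B3LYP-D3(BJ)/def2-SVP in the gas phase, and a barrier is counted from the minimum at the reactant end of the path.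

B: Then take N9-N7. Where does it stand on the climb?

A: For N9-N7 the calculation says that at 27% of the stretch of the path in which the bonds change the electronic energy at B3LYP-D3(BJ)/def2-SVP in the gas phase is 18.3 kcal/mol above the minimum at the reactant end of the path, with N9-N7 at 2.20 Å (bond order 0.24).

B: Where does the transition state lie?

A: The transition state comes at 44% of the stretch of the path in which the bonds change. Judged by how far the bond changes have come, the transition state is early.

B: How high is it?

A: The climb comes out as a 19.4 kcal/mol barrier in electronic energy above the minimum at the reactant end of the path at B3LYP-D3(BJ)/def2-SVP in the gas phase. Beside it stands a 19.6 kcal/mol barrier in electronic energy above the minimum at the reactant end of the path at ωB97M-V/def2-TZVP//B3LYP-D3(BJ)/def2-SVP in the gas phase.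

B: In how many stages do the bonds change?

A: Along the path the bonds change in one stage.

B: At which place in that stretch is N9-N7 through the middle of its change?

A: N9-N7 reaches half of its change at 60% of the stretch of the path in which the bonds change.

B: Where does N9-N7 stand at the close of the stretch?

A: Then, for N9-N7, at 98% of the stretch of the path in which the bonds change the electronic energy at B3LYP-D3(BJ)/def2-SVP in the gas phase is 2.7 kcal/mol above the minimum at the reactant end of the path, with N9-N7 at 1.43 Å (bond order 1.10). At 98% of that stretch the path is not yet at its end: the energy there lies 4.0 kcal/mol above the minimum at the product end of the path. Last comes a reaction energy in electronic energy between the minima at the two ends of the path at B3LYP-D3(BJ)/def2-SVP in the gas phase that comes to -1.3 kcal/mol.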